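The bonds to be made and broken are read from the drawn reaction `[cH:8]1[cH:5][n:9][n:1][cH:3][n:11]1.CC(=O)N(C)[C:6](C)=[CH2:7]>>CC(=O)N(C)[C@@:6]1(C)[C@H:3]2[N:1]=[N:9][C@H:5]([CH:8]=[N:11]2)[CH2:7]1`. As drawn, from left to right, this step is a Diels-Alder reaction of an azine with an alkene. The azine is a six-membered ring of three carbon and three nitrogen atoms, in the ring order C8, C5, N9, N1, C3, N11, with one hydrogen on each carbon. The alkene has its double bond between C6 and C7. Its amide nitrogen also carries a methyl group and an acetyl group. Four atoms react. C3 lies between N1 and N11, and C5 between N9 and C8. C6 bears a methyl group and the amide nitrogen, and C7 is a methylene end. The product is a single bicyclic molecule with C3 and C5 as bridgeheads, joined by three two-atom bridges: N1 and N9, N11 and C8, C6 and C7. C5-C7 and C3-C6 are the new bonds. No bond between two atoms is broken outright. C7-C6 drops to a single bond. N9-N1 rises to a double bond, and C8-N11 rises to a double bond. C5-N9, N1-C3, C8-C5 and C3-N11 each drop to a single bond. Reaction energies are differences between the separate, relaxed molecules of the two sides; only the level of the energy changes: the geometries are those of B3LYP-D3(BJ)/def2-SVP; the energies are electronic, in the gas phase. For this step the calculation gives a reaction energy of -12.7 kcal/mol at M06-2X/def2-TZVP and of -15.6 kcal/mol at ωB97M-V/def2-TZVP; that is a shift of -2.9 kcal/mol. Over 586 counted steps of this class, the shift has a median of -3.1 kcal/mol, eight of ten from -3.7 kcal/mol to -2.6 kcal/mol; this step, one of those counted, lies inside that span. With a further step of this class in hand, the reaction energy at ωB97M-V/def2-TZVP is estimated as the one at M06-2X/def2-TZVP less 3.1 kcal/mol, give or take 0.6 kcal/mol, as far as that span reaches from the median; the margin is on the shift between the two levels alone, not on how accurate either level is. Worked on this step, -12.7 kcal/mol less 3.1 kcal/mol makes -15.8 kcal/mol; at ωB97M-V/def2-TZVP the calculation gives -15.6 kcal/mol, a gap of 0.2 kcal/mol, inside the margin.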